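`CO[C:8](=[CH2:2])[O:4][CH2:6]/[CH:3]=[CH:7]/c1ccoc1`

Six atoms carry every change of bonding in this step: C2, C8, O4, C6, C3 and C7. In the reactant `CO[C:8](=[CH2:2])[O:4][CH2:6]/[CH:3]=[CH:7]/c1ccoc1` they lie along an open chain. The methylene carbon C2 is doubly bonded to C8. C8 bears a methoxy group and is singly bonded to O4. O4 is joined to the methylene carbon C6. C6 is attached to C3, and C3 is doubly bonded to C7, the carbon that carries the furyl ring. The chain ends, C2 and C7, are not bonded to each other.

In the product `CO[C:8]([CH2:2][C@@H:7](c1ccoc1)[CH:3]=[CH2:6])=[O:4]` C2-C7 forms as a new bond, while O4-C6 breaks. The four bonds between them change in the drawing as well. C8-O4 rises to a double bond, the carbonyl of a methyl ester. C6-C3 rises to a double bond, that of a vinyl group. C2-C8 drops to a single bond. C3-C7 drops to a single bond. C7 ends with four different neighbours and is a stereocentre in the product. The whole step reads `CO[C:8](=[CH2:2])[O:4][CH2:6]/[CH:3]=[CH:7]/c1ccoc1>>CO[C:8]([CH2:2][C@@H:7](c1ccoc1)[CH:3]=[CH2:6])=[O:4]`.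

At the saddle point the reacting atoms form a ring of six atoms, and the calculation describes its shape as a boat. The saddle point and the minima on both sides of it were optimised at B3LYP-D3(BJ)/def2-SVP in the gas phase; each of the other three levels enters as a single-point energy on those geometries.

What is open is a matter of energy. How high is the barrier of this step, and by how much does the number differ when one of the other levels evaluates it? A convention comes before any value: what follows is electronic energy at B3LYP-D3(BJ)/def2-SVP in the gas phase wherever nothing else is named, with each barrier counted from the reactant at its lowest located minimum.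

The shifts are taken from the geometry's own level, one level at a time. With the dispersion term left out and the basis set exchanged, in electronic energy in the gas phase, the change from B3LYP-D3(BJ)/def2-SVP to B3LYP/6-31G(d)//B3LYP-D3(BJ)/def2-SVP raises the barrier, counted from the reactant at its lowest located minimum, by 1.6 kcal/mol. With the basis set and the dispersion term kept, in electronic energy in the gas phase, the change from B3LYP-D3(BJ)/def2-SVP to PBE0-D3(BJ)/def2-SVP//B3LYP-D3(BJ)/def2-SVP raises the barrier, counted from the reactant at its lowest located minimum, by 3.8 kcal/mol. For the remaining level, in electronic energy in the gas phase, the change from B3LYP-D3(BJ)/def2-SVP to ωB97M-V/def2-TZVP//B3LYP-D3(BJ)/def2-SVP raises the barrier, counted from the reactant at its lowest located minimum, by 5.6 kcal/mol.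

The barriers themselves come in the same order of levels: on the geometries optimised at B3LYP-D3(BJ)/def2-SVP, the saddle point's and those of the minima on both sides, the barrier in electronic energy above the reactant at its lowest located minimum in the gas phase comes to 21.6 kcal/mol at B3LYP-D3(BJ)/def2-SVP, 23.2 kcal/mol at B3LYP/6-31G(d), 25.4 kcal/mol at PBE0-D3(BJ)/def2-SVP and 27.2 kcal/mol at ωB97M-V/def2-TZVP.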